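Estimate, from the structures alone, the barrier of `c1cc2c(c(c1)C(=O)N)n[n:3]n(c2=O)CC.C(=C)[CH2:8][Br:2]>>c1ccc(c2c1c(n([n+:3](n2)[CH2:8]C=C)CC)=O)C(=O)N.[Br-:2]` and the lengths of N3-C8 and C8-Br2 at the saddle.

On seeing the structures the forecaster reasoned that N3 should attack the allylic carbon C8 from the back side, with bromide leaving. The forecaster thought that a neutral pair giving a cation and an anion would leave the separating charges poorly stabilised. It reasoned that N3 should be a weak nucleophile because its lone pair would have considerable s character. It judged that the ring would be electron-poor because of the neighbouring carbonyl, the fused benzene ring and the adjacent nitrogen. It argued that the attached N-ethyl nitrogen would offer little help. The allyl group should lower the barrier because the adjacent pi bond would stabilise the nearly planar carbon at the saddle point. Bromide should be a good leaving group. The large polarisable substrate should help to stabilise the developing charge. The forecaster concluded that the weak nucleophile would push the barrier up and that these aids would pull it down. For the geometry it expected the carbon-bromine bond to be well stretched at the saddle point. The new bond should be largely formed there. The forecaster expected that bond to be clearly longer than in the product.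

The drawing shows a substitution of halide by the ring nitrogen of a pyridine-type ring.

The source of both geometries and energies is OrbMol v2, which is a neural network potential.

Energies are gas-phase electronic energy, measured from the separated molecules, save where noted.

For this step the calculation returns a 38.4 kcal/mol barrier. The blind guess of 30.0 kcal/mol for the barrier lies 8.4 kcal/mol under the calculated value. The path started from a single initial conformer.

The charges and the Wiberg bond orders come from GFN2-xTB. Across the two reactants, the substrate has given up charge at the saddle point, and the allyl bromide has taken up charge at the saddle point.

The allyl bromide among the reactants shows C8-Br2 of length 1.96 Å at the start of the path. The computed saddle point shows a bond order of 0.24 for C8-Br2 in the transition state, beside C8-Br2 measuring 2.73 Å at the saddle. The forecast of 2.50 Å for C8-Br2 is 0.23 Å shorter than the calculated value.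

The bond to nitrogen comes next. The product has N3-C8 at 1.50 Å in the path's last minimum. The saddle point has a bond order of 0.52 for N3-C8 in the transition state, beside an N3-C8 separation of 1.83 Å at the transition state. The guess of 2.00 Å for N3-C8 is 0.17 Å longer than the calculated value. The potential imitates ωB97M-V with def2-TZVPD.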